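In the reaction `[CH:5]#[N+:3][O-:4].C/[CH:2]=[N:7]/c1ccccc1>>C[C@@H:2]1[O:4][N:3]=[CH:5][N:7]1c1ccccc1`, a methyl group and a hydrogen sit on C2 of the imine, a phenyl group sits on N7, and C5 of the other reactant carries one hydrogen. The step drawn here, read from left to right, is a 1,3-dipolar cycloaddition of a nitrile oxide to an imine. The nitrile oxide `[CH:5]#[N+:3][O-:4]` is a chain of three heavy atoms: C5 is joined by a triple bond to N3, which bears a formal positive charge, and N3 is joined by a single bond to O4, which bears a formal negative charge. The imine `C/[CH:2]=[N:7]/c1ccccc1` has a double bond between C2 and N7. The product `C[C@@H:2]1[O:4][N:3]=[CH:5][N:7]1c1ccccc1` is a five-membered ring without formal charges, running from O4 through N3, C5, N7 and C2 back to O4. Two bonds form between the reactants: C5-N7 joins the carbon end of the nitrile oxide to the imine nitrogen, and O4-C2 joins its oxygen end to the imine carbon. No pair of bonded atoms comes apart. C5-N3 is a double bond in the ring, and N7-C2 drops to a single bond. In the product, N7 bears the phenyl group, and C2 is a stereocentre drawn with one configuration. The geometries come from B3LYP-D3(BJ)/def2-SVP and stay the same at both levels; a reaction energy is the difference between the separate, relaxed molecules of the two sides; the energies are electronic, in the gas phase. For this step the calculation gives a reaction energy of -35.1 kcal/mol at B3LYP/def2-SVP and of -41.1 kcal/mol at B3LYP-D3(BJ)/def2-SVP: a shift of -6.0 kcal/mol. Over 74 counted steps of this class, the shift has a median of -7.3 kcal/mol, eight of ten from -8.3 kcal/mol to -5.7 kcal/mol; this step, one of those counted, lies inside that span. For a further step in this class, the reaction energy at B3LYP-D3(BJ)/def2-SVP is estimated as the one at B3LYP/def2-SVP less 7.3 kcal/mol, give or take 1.6 kcal/mol (how far the span above reaches from its median); that margin is on the change of level alone. For this step the rule yields -35.1 kcal/mol less 7.3 kcal/mol, that is -42.4 kcal/mol; at B3LYP-D3(BJ)/def2-SVP the calculation gives -41.1 kcal/mol; 1.3 kcal/mol apart, inside the margin.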